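`F/[CH:8]=[CH:5]/[CH:7]=[CH2:1].O=C1C=C(Br)C(=O)[CH:2]=[CH:4]1`

Two new carbon-carbon bonds have to be made here: C1-C4 forms and C8-C2 forms. Nothing is broken outright. Around them the drawn bonds shuffle: C1-C7 drops to a single bond, C5-C8 drops to a single bond, C4-C2 drops to a single bond, and C7-C5 rises to a double bond.

The diene is `F/[CH:8]=[CH:5]/[CH:7]=[CH2:1]`, with fluorine on C8 and a plain methylene end at C1. Its partner is the bromoquinone `O=C1C=C(Br)C(=O)[CH:2]=[CH:4]1`. This molecule has two ring double bonds; the one that reacts, C4-C2, carries only hydrogens, and the one bearing bromine is left alone. The product `O=C1C=C(Br)C(=O)[C@@H:2]2[C@H:8](F)[CH:5]=[CH:7][CH2:1][C@H:4]12` has a new six-membered carbon ring joined to the old one along C4-C2, with fluorine on C8 next to the ring junction at C2. At the saddle point the reacting atoms form a ring of six atoms, and the approach is endo. The saddle point and the minima on both sides were optimised at B3LYP-D3(BJ)/def2-SVP in the gas phase; the other levels are single points on those structures.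

As a bench chemist I read a barrier in a paper as one number. How high is the climb for this step at the level of the geometry? What do the other levels make of the same saddle point? And how does the energy released by closing the ring differ from level to level?

A word on conventions before any number: energies are given in electronic energy at B3LYP-D3(BJ)/def2-SVP in the gas phase, unless something else is named, and a barrier is counted from the separated molecules. For the climb, with the saddle point and the minima on both sides kept as optimised at B3LYP-D3(BJ)/def2-SVP, the barrier in electronic energy above the separated molecules in the gas phase comes to 6.2 kcal/mol at B3LYP-D3(BJ)/def2-SVP, 5.5 kcal/mol at B3LYP-D3(BJ)/6-31G(d), 10.5 kcal/mol at B3LYP-D3(BJ)/def2-TZVP, 8.5 kcal/mol at M06-2X/6-31G(d) and 3.9 kcal/mol at PBE0-D3(BJ)/def2-SVP.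

Next, the energy of the whole step. At the geometry's own level the calculation finds a reaction energy of -43.8 kcal/mol in electronic energy between the separate, relaxed molecules of the two sides at B3LYP-D3(BJ)/def2-SVP in the gas phase. With the second basis set it comes out as a reaction energy of -43.1 kcal/mol in electronic energy between the separate, relaxed molecules of the two sides at B3LYP-D3(BJ)/6-31G(d)//B3LYP-D3(BJ)/def2-SVP in the gas phase. The third basis set yields a reaction energy of -35.1 kcal/mol in electronic energy between the separate, relaxed molecules of the two sides at B3LYP-D3(BJ)/def2-TZVP//B3LYP-D3(BJ)/def2-SVP in the gas phase. Turning to the next functional, one gets a reaction energy of -49.3 kcal/mol in electronic energy between the separate, relaxed molecules of the two sides at M06-2X/6-31G(d)//B3LYP-D3(BJ)/def2-SVP in the gas phase. The remaining level has a reaction energy of -53.6 kcal/mol in electronic energy between the separate, relaxed molecules of the two sides at PBE0-D3(BJ)/def2-SVP//B3LYP-D3(BJ)/def2-SVP in the gas phase.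

Now the shifts in the barrier against the geometry's own level, in the same order. To begin, going from B3LYP-D3(BJ)/def2-SVP to B3LYP-D3(BJ)/6-31G(d)//B3LYP-D3(BJ)/def2-SVP, in electronic energy in the gas phase, moves the barrier, counted from the separated molecules, by 0.7 kcal/mol, which counts as about the same. Then, going from B3LYP-D3(BJ)/def2-SVP to B3LYP-D3(BJ)/def2-TZVP//B3LYP-D3(BJ)/def2-SVP, in electronic energy in the gas phase, raises the barrier, counted from the separated molecules, by 4.4 kcal/mol. With the change of functional, going from B3LYP-D3(BJ)/def2-SVP to M06-2X/6-31G(d)//B3LYP-D3(BJ)/def2-SVP, in electronic energy in the gas phase, raises the barrier, counted from the separated molecules, by 2.3 kcal/mol. Finally, going from B3LYP-D3(BJ)/def2-SVP to PBE0-D3(BJ)/def2-SVP//B3LYP-D3(BJ)/def2-SVP, in electronic energy in the gas phase, lowers the barrier, counted from the separated molecules, by 2.3 kcal/mol. Outside that comparison, ωB97M-V/def2-TZVP, which benchmarks usually find more accurate, gives this step a barrier of 13.2 kcal/mol and a reaction energy of -45.5 kcal/mol on the same geometries.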